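`C[CH2:6][NH:8][CH:2]=O`

The ring of atoms in which the bonds change has four members at the saddle point, C2, H6, C6 and N8, and the reaction as drawn is `C[CH2:6][NH:8][CH:2]=O>>[H]/[N:8]=[CH:6]\C.O=[CH2:2]`. This step is classed by the bonds that change in it: a carbon-hydrogen bond forms, a carbon-hydrogen bond breaks, a carbon-nitrogen bond breaks and a carbon-nitrogen single bond becomes a double bond; the other members are steps that start from one molecule, taken from two public data sets and computed anew, that share this pattern. The sorting looks at the changing bonds and at which of them share an atom, at nothing beyond in the molecule; the members hold up to 10 non-hydrogen atoms.

The starting molecule, `C[CH2:6][NH:8][CH:2]=O`, is a formamide with an ethyl group on its nitrogen. N8 carries three things: the formyl carbon C2, the ethyl carbon C6 and one hydrogen. Besides N8, C2 bears a double-bonded oxygen and one hydrogen of its own. C6 is the methylene carbon of the ethyl group: it carries a methyl group, two hydrogens, one of them H6, and N8. The step has one molecule on the left and two on the right. C6-H6 breaks and C2-H6 forms, which puts H6 on C2. N8-C2 breaks, and this parts the formyl carbon from the nitrogen. C6-N8 rises to a double bond. Two molecules result. One is ethanimine, `[H]/[N:8]=[CH:6]\C`, where C6 now bears a methyl group and one hydrogen, N8 bears one hydrogen, and the new double bond joins the two atoms. The other is formaldehyde, `[CH2:2]=O`, where C2 now bears two hydrogens, the former H6 among them, beside its double-bonded oxygen.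

In this class one molecule passes through the saddle point; level, geometries and harmonic frequencies: B3LYP-D3(BJ)/def2-SVP; an ideal gas, 298.15 K, 1 atm; barriers count from the minimum at the reactant end of the path. The Gibbs free energy of activation is the electronic barrier plus the changes in zero-point energy and thermal enthalpy, plus the entropy term, which is minus the temperature times the change in entropy. In electronic energy the barrier is 86.8 kcal/mol, in free energy 83.0 kcal/mol: this step's correction comes to -3.8 kcal/mol. Over 83 counted steps of the class: a median correction of -3.5 kcal/mol, -5.1 kcal/mol to -2.4 kcal/mol for four in five; this step's correction lies inside that range. The rule to carry over: electronic barrier less 3.5 kcal/mol gives the barrier in free energy, within 1.6 kcal/mol for at least four in five counted steps. What the median correction gives here, 83.3 kcal/mol, misses the computed 83.0 kcal/mol by 0.3 kcal/mol: inside the margin.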